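Which bonds have to be made and broken in `[BH3-:7][NH3+:4].C/[N:3]=[CH:5]/C1CC1>>[BH2:7][NH2:4].C[NH:3][CH2:5]C1CC1`, and how high is the barrier of this step?

The bonds to be made are H4-N3 and H7-C5, and the bonds to be broken are H4-N4 and B7-H7. The step drawn here, read from left to right, is a transfer of two hydrogens from an amine borane to an imine.

Take the two molecules one at a time. The amine borane `[BH3-:7][NH3+:4]` is a boron atom, B7, joined to a nitrogen atom, N4, by a single bond. B7 bears three hydrogens, and H7 is one of them. N4 also bears three hydrogens, and H4 is one of them. The drawing puts a formal negative charge on B7 and a formal positive charge on N4.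

The imine `C/[N:3]=[CH:5]/C1CC1` has its double bond between N3 and C5. Beyond that double bond, N3 bears a methyl group, and C5 bears one hydrogen and a cyclopropyl ring of three carbon atoms. No bond of the ring changes in this step.

Now trace the two hydrogens. H4 sits on N4 and has to reach N3: H4-N4 breaks and H4-N3 forms. H7 sits on B7 and has to reach C5: B7-H7 breaks and H7-C5 forms. C5-N3 drops to a single bond.

In the product `C[NH:3][CH2:5]C1CC1`, C5 now bears two hydrogens and the cyclopropyl ring, and N3 bears one hydrogen and the methyl group. In `[BH2:7][NH2:4]`, B7 and N4 bear two hydrogens each, and the drawing shows no formal charges.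

Both barriers are electronic energies in the gas phase, counted from the separated molecules, on geometries from B3LYP-D3(BJ)/def2-SVP. 12.2 kcal/mol at M06-2X/def2-TZVP, 13.6 kcal/mol at ωB97M-V/def2-TZVP: this step's barrier moves by +1.4 kcal/mol between the two. In its class, 52 steps computed alike, the same change comes to +1.5 kcal/mol in the median and to between +0.8 kcal/mol and +2.1 kcal/mol in eight of ten: this step lies inside that span. The barrier at M06-2X/def2-TZVP with the class's median added came within 0.7 kcal/mol of the barrier at ωB97M-V/def2-TZVP in eight of ten or more of these steps: allow for as much on a next step of the class. For this step the sum is 13.7 kcal/mol and the barrier at ωB97M-V/def2-TZVP 13.6 kcal/mol: 0.1 kcal/mol apart, within the allowance; without the median added the miss is 1.4 kcal/mol; this step is itself among the 52 steps counted.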